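The step as drawn is `C[N+:7](C)([CH2:3][CH3:4])[CH-:8][c:6]1cccnc1>>[CH2:4]=[CH2:3].C[N:7](C)[CH2:8][c:6]1cccnc1`, and the groups on the reacting atoms can be read straight from it. N7 carries the positive charge, and it holds two methyl groups, an ethyl group and C8. C8 carries the negative charge, with one hydrogen of its own and a bond to C6 of a pyridine ring, where C6 stands two bonds from the ring nitrogen. In the ethyl group, C3 is the methylene carbon on N7 and C4 is the methyl end, with H4 as one of its three hydrogens. As drawn, from left to right, this step is an alpha',beta elimination of a free ammonium ylide over five centres, the ylide carbon taking the beta hydrogen, giving an alkene and a tertiary amine. H4 travels from C4 to C8, across N7 and C3: H4-C4 breaks and H4-C8 forms. C3-N7 breaks too, and C4-C3 rises to a double bond. One product is ethene, `C=C`. The other is the neutral amine `C[N:7](C)[CH2:8][c:6]1cccnc1`, in which C8 now bears two hydrogens and N7 no longer carries a charge. Geometries from B3LYP-D3(BJ)/def2-SVP; on them electronic energies in the gas phase, barriers from the reactant at its lowest located minimum. -0.1 kcal/mol: by so much this step's barrier moves from B3LYP/def2-SVP, 9.8 kcal/mol, to B3LYP-D3(BJ)/def2-SVP, 9.7 kcal/mol. Computed alike, 35 steps of its class show a median move of 0.0 kcal/mol; between -0.2 kcal/mol and +0.6 kcal/mol fall eight of ten moves: this step lies inside that span. The class's median move, 0.0 kcal/mol, is slight, and the allowance is what counts; for a next step of this class computed alike, add the class's median to its barrier at B3LYP/def2-SVP and allow 0.6 kcal/mol either way for the barrier at B3LYP-D3(BJ)/def2-SVP: of the steps counted, eight of ten or more bear that out. Before anything is added, this step's two barriers stand 0.1 kcal/mol apart; the sum with the median, 9.8 kcal/mol, is 0.1 kcal/mol off, within the allowance. This step is itself among the 35 steps counted. B3LYP-D3(BJ)/def2-SVP puts this step's barrier too low: on the same geometries ωB97M-V/def2-TZVP gives 18.9 kcal/mol.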